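`[Au+:3]<-1(<-[P:1](C)(C(C)(C)C)C(C)(C)C)<-[C:5](C)#[C:2]1c1c([NH2:4])ccc(c1)-n1nnc(-c2ccccc2)c1C`

The organic partner is an aniline with a propynyl group on the ring carbon beside the amine N4, and gold Au3 holds the C2-C5 triple bond of that group side-on. C2 is the alkyne carbon attached to the ring, and C5 carries the methyl group. Para to the amine sits a triazole bearing a phenyl group and a methyl group. Your question was this: how high is the barrier when N4 adds to C5? Here is the step: `[Au+:3]<-1(<-[P:1](C)(C(C)(C)C)C(C)(C)C)<-[C:5](C)#[C:2]1c1c([NH2:4])ccc(c1)-n1nnc(-c2ccccc2)c1C>>[Au:3]([C:2]1c2cc(ccc2[NH2+:4][C:5]=1C)-n1c(C)c(nn1)-c1ccccc1)<-[P:1](C(C)(C)C)(C(C)(C)C)C`. The step is the closure of a five-membered ring by a neighbouring heteroatom on a gold-bound alkyne. In the starting complex Au3 holds di-tert-butylmethylphosphine. At the finish an indole frame has formed, with gold on C2, the methyl group still on C5, and N4 holding its hydrogens and the positive charge. As the drawing has it, C5-N4 forms while Au3-C5 breaks. The origin of the geometries and energies is OrbMol v2 (a neural network potential). The whole carries a single positive charge, with no counterion.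

The forecaster was given the drawing, the kind of step, the method and a note on the starting form, but no number. It took the phosphine for a strong donor that left the gold less electrophilic, and it judged that the tert-butyl groups added little cost at the reacting carbons. It read the alkyne as held unsymmetrically, with the aryl-bearing C2 ready to take gold as a sigma bond and the methyl-bearing C5 left as the electrophilic end. It rated N4 a moderate nucleophile, its electrons shared with the ring and the triazole pulling a little further. It charged the ring closure for bending the linear C2-C5 unit and for some hindrance from the methyl group, credited that same group with stabilising positive charge at C5, and settled on a modest barrier. For the product it set a compact ammonium, a strong carbon-nitrogen bond and a firm gold-vinyl sigma bond against the electrons that nitrogen no longer shared with the ring and incomplete aromaticity in the pyrrole part, and it arrived at moderate exothermicity. It placed the saddle point early to middle, with the gold already slipping toward C2.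

Now follow the path, starting with the new bond. C5-N4 is 2.32 Å at the top and 1.52 Å at the finish. The guess of 2.02 Å for C5-N4 at the saddle point lay 0.30 Å too short. Turn next to the gold and its alkyne carbons. At the outset Au3-C5 is 2.31 Å, at the top 2.89 Å, at the finish 3.09 Å. The guess for Au3-C5 at the saddle, 2.70 Å, came out 0.19 Å too short. At the outset Au3-C2 is 2.30 Å, at the top 2.11 Å, at the finish 2.07 Å. C2-C5 is 1.22 Å at the outset, 1.26 Å at the top and 1.33 Å at the finish. At the outset the angle Au3-C2-C5 is 75°, at the top 116°, at the finish 130°. At the top the angle P1-Au3-C2 is 167°, at the finish 176°.

OrbMol v2 imitates ωB97M-V/def2-TZVPD; a small network taught at this level on similar steps corrected the electronic energies. Take the energies in order. Numbers mean gas-phase electronic energy, counted from the first minimum, unless noted. The path climbs over a barrier that comes to 16.5 kcal/mol in electronic energy. The path was traced from a single initial conformer. On the barrier in electronic energy the forecaster said 13.0 kcal/mol, which is 3.5 kcal/mol too low. The second minimum sits 2.3 kcal/mol below the first in electronic energy. The guess for end minus start in electronic energy, -13.0 kcal/mol, came out 10.7 kcal/mol too low. The second minimum then faces a return barrier of 18.8 kcal/mol in electronic energy. Zero-point energy is left out of the electronic energies. The correction enters the electronic energy only, and the thermal terms are the potential's own. With those terms this step has a free energy barrier of 17.0 kcal/mol at 298 K and one atmosphere (Grimme's treatment of low modes), and the free energy of the step at 298 K comes to 1.0 kcal/mol.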